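The forecaster could see the drawn molecules and the bonds that change, and could see no number from the calculation. The step as drawn is `COC[N:7]=[N+:1]=[N-:3].CC(C)[C:9](C)=[CH2:6]>>COC[N:7]1[N:1]=[N:3][CH2:6][C@:9]1(C)C(C)C`. The step drawn here, read from left to right, is a 1,3-dipolar cycloaddition of an azide to an alkene. Partner A is `COC[N:7]=[N+:1]=[N-:3]`, which bears N1, N3 and N7, and partner B is `[CH2:6]=[C:9](C)C(C)C`, which bears C6 and C9.

Start with what anyone at the bench can read off these drawings. In partner A the methoxymethyl group sits on N7, and N7, N1 and N3 form a chain of three nitrogens. Partner B has a methylene end at C6, while C9 carries a methyl and an isopropyl group and has no hydrogen. Two bonds form, N7-C9 and N3-C6. N7-N1 drops to a single bond, and C9-C6 drops to a single bond as well. The product ring holds five atoms: N7, N1, N3, C6 and C9. In that ring C6 is a methylene group bound to N3, and C9 is a carbon bound to N7, C6, the methyl and the isopropyl group.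

The forecaster reasoned that an alkene this plain would react sluggishly. It reasoned that the orbital gap would be large and that bending the linear azide into the ring would cost a lot. The forecaster judged that the methoxymethyl group on N7 would do little to the barrier. The forecaster reasoned that the isopropyl group on C9 would push the barrier up somewhat at the forming N7-C9 bond. From these costs the forecaster concluded that the barrier would be a fairly tall one for a step of this sort. The forecaster expected N3-C6, at the open methylene end, to be the shorter of the two bonds at the transition state. The forecaster reasoned that N7-C9 would be the longer bond at the fully substituted carbon, which should build up cationic character. The forecaster pictured a central transition state, with both new bonds stretched beyond their final lengths and the azide already bent.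

Now to the calculation. It locates a saddle point with a single imaginary frequency of 348i cm-1, and the path has a single stage. On the frontier orbitals of the two molecules, the gap from the HOMO of partner B to the LUMO of partner A at B3LYP-D3(BJ)/def2-SVP, 5.8 eV, is smaller than the gap from the HOMO of partner A to the LUMO of partner B at B3LYP-D3(BJ)/def2-SVP, 7.9 eV.

Energies come next. Unless the sentence names something else, read every energy as enthalpy at ωB97M-V/def2-TZVP on geometries from B3LYP-D3(BJ)/def2-SVP in the gas phase and every barrier as measured from the separated molecules. Taking the climb apart into the cost of reshaping each molecule and what the two get back from each other, the 23.2 kcal/mol of electronic energy to distort partner A, the 7.4 kcal/mol of electronic energy to distort partner B and the electronic interaction energy of -18.1 kcal/mol between them add up to the barrier of 12.5 kcal/mol in electronic energy above the separated molecules at B3LYP-D3(BJ)/def2-SVP in the gas phase. For a check on the medium, at B3LYP-D3(BJ)/def2-SVP, in electronic energy, the SMD (solvation model based on density) continuum model of acetonitrile in place of the gas phase moves the barrier, counted from the separated molecules, by 0.4 kcal/mol: the two values count as about the same. For the barrier itself, one set of structures, the saddle point and the minima on both sides as optimised at B3LYP-D3(BJ)/def2-SVP, gives a barrier in enthalpy above the separated molecules in the gas phase of 12.9 kcal/mol at B3LYP-D3(BJ)/def2-SVP, 21.5 kcal/mol at B3LYP/6-31G(d), 18.7 kcal/mol at ωB97X-D/6-311+G(d,p), 21.8 kcal/mol at ωB97X-D/def2-TZVP and 19.9 kcal/mol at ωB97M-V/def2-TZVP. The blind forecast of 24.0 kcal/mol for the barrier in enthalpy above the separated molecules at ωB97M-V/def2-TZVP//B3LYP-D3(BJ)/def2-SVP in the gas phase lies 4.1 kcal/mol over the calculated value. Between the two ends of the step lies a -29.5 kcal/mol reaction energy in enthalpy between the separate, relaxed molecules of the two sides at ωB97M-V/def2-TZVP//B3LYP-D3(BJ)/def2-SVP in the gas phase.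

Then the geometry of the saddle point, where a chemist looks at the new bonds. The optimised structure has N7-C9 at 2.23 Å at the transition state. The forecast of 2.40 Å for N7-C9 is 0.17 Å longer than the calculated value. The other forming bond shows N3-C6 at 2.13 Å. The forecast of 2.15 Å for N3-C6 is 0.02 Å longer than the calculated value and counts as a hit. For scale, the finished ring has N7-C9 at 1.48 Å at the product end of the path and N3-C6 at 1.48 Å.

What remains is how far the bonds have come. By bond order is meant the Wiberg bond order in the IAO basis, by charge the IAO charge, at B3LYP-D3(BJ)/def2-SVP. The forming bonds stand at N7-C9 with a bond order of 0.27 at the transition state and N3-C6 with a bond order of 0.37. The bonds of the starting molecules stand at N7-N1 with a bond order of 1.41, C9-C6 with a bond order of 1.53 and N1-N3 with a bond order of 2.07. Between the two molecules, partner B has given up 0.11 e of charge at the transition state, and partner A has taken up 0.11 e of charge at the transition state. Counted against the whole path, N7-C9 has made 28% of its change in bond order at the transition state, and N3-C6 has made 37% of its change in bond order. On average the two forming bonds stand at 33% of their change in bond order. The blind forecast that the transition state would be central does not hold: the transition state is early.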